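Bonds to make and break, read off `[F:5][C:3][F:2].CC[C:9]#[C:4]CC>>CC[C:9]1=[C:4](CC)[C@@:3]1([F:5])[F:2]`: C3-C9 and C3-C4 are the two to make, both new on the product side. As drawn, from left to right, this step is an addition of a singlet carbene to an alkyne (a cyclopropene forms). Nothing has to break outright. The left side holds two molecules. The carbene is a single carbon, C3, holding F5 and F2 and nothing else: two bonds, neutral, with no formal charge. The alkyne is a six-carbon chain with its triple bond, C9-C4, in the middle and an ethyl group on each of those two carbons. The right side holds one molecule, built on a three-membered ring of C3, C4 and C9. C9-C4 drops to a double bond inside that ring. C3 now has four bonds, to C4, C9 and both fluorines. C4 and C9 have three neighbours each: one another, C3 and an ethyl carbon. One set of geometries, optimised at B3LYP-D3(BJ)/def2-SVP, serves both levels; electronic energies in the gas phase are used throughout; a reaction energy is the difference between the separate, relaxed molecules of the two sides. The reaction energy of this step is -54.9 kcal/mol at M06-2X/def2-TZVP, -51.8 kcal/mol at ωB97M-V/def2-TZVP, a shift of +3.1 kcal/mol. In this class, with 239 steps counted, the median shift is +2.7 kcal/mol and eight of ten fall between +1.9 kcal/mol and +3.4 kcal/mol; this step is among those counted and lies inside that span. For a further step of this class, the class's rule gives that step's reaction energy at ωB97M-V/def2-TZVP as the one at M06-2X/def2-TZVP plus 2.7 kcal/mol, give or take 0.8 kcal/mol (how far that span reaches from its median); the margin tells how well the one level can stand in for the other in this class, not how accurate either is. On this step: -54.9 kcal/mol plus 2.7 kcal/mol gives -52.2 kcal/mol; the calculation at ωB97M-V/def2-TZVP has -51.8 kcal/mol; the two values lie 0.4 kcal/mol apart, inside the margin.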